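`C[c:2]1o[c:9](=O)[nH:7][c:1]1C`

Both reactants are five-membered rings that hold a ring oxygen, a carbonyl carbon C9, a nitrogen N7 that bears a hydrogen, and two ring carbons, C1 and C2. C2 carries a methyl group in both. C1 is bonded to N7 on one side and to C2 on the other, and it is the position that varies: a methyl group in `Cc1[nH]c(=O)oc1C`, a hydroxy group in `Cc1oc(=O)[nH]c1O`. The labelled reaction of the methyl member is `C[c:2]1o[c:9](=O)[nH:7][c:1]1C>>[H]/[N:7]=[C:1](\C)[C:2]1(C)O[C:9]1=O`.

Set reactant and product side by side. N7-C9 breaks and C9-C2 forms, so the five-membered ring is exchanged for a three-membered ring made of C2, C9 and the ring oxygen. N7-C1 rises to a double bond and C2-C1 drops to a single bond. The four reacting atoms form a ring of four at the transition state. The varied group sits on one of these four atoms, on C1, next to both N7 and C2.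

The forecaster reasoned that C2 has to act as a nucleophilic carbon toward C9. It reasoned that a lone-pair donor on C1 should push electron density onto C2, and that a methyl group would do this only weakly. The forecaster argued that a hydroxy group should also stabilise the imine unit growing at C1 and N7. It thought that the hydroxy group would stabilise the reactant ring as well, but that this should count for less than the help at the transition state. It therefore expected the hydroxy member to have the lower barrier, with a clear gap between the two.

Now the energies, for which the level is B3LYP-D3/TZVP in the gas phase and the energies are given in electronic energy, unless something else is named; a barrier is counted from the reactant as the data set optimised it on its own. The energies are the RGD1 data set's own, at B3LYP-D3/TZVP; the set assigned each saddle point to its reaction with a trained classifier and reports no path followed from any of them at a DFT level; bond orders and charges are ours, at B3LYP-D3(BJ)/def2-SVP on the data set's geometries.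

On the two barriers: the blind forecast that the hydroxy member would have the lower barrier holds: the barrier in electronic energy at B3LYP-D3/TZVP in the gas phase (above the reactant as the data set optimised it on its own) for the methyl member, 80.5 kcal/mol, is higher than that for the hydroxy member, 68.1 kcal/mol. The calculation gives the difference directly: the barrier in electronic energy at B3LYP-D3/TZVP in the gas phase (above the reactant as the data set optimised it on its own) of the hydroxy member lies 12.4 kcal/mol below that of the methyl member. On the size of the gap: the blind forecast of 3.0 kcal/mol for the gap by which the hydroxy member would lie below the other, both barriers taken in electronic energy at B3LYP-D3/TZVP in the gas phase (above the reactant as the data set optimised it on its own), came out 9.4 kcal/mol too small.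

What do the two transition states look like? For what comes next, bond orders are Wiberg bond orders in the IAO basis, at B3LYP-D3(BJ)/def2-SVP on the data set's geometries. The bond beside the varied carbon that breaks is N7-C9, and its counterpart is C9-C2. The calculation finds that at the transition state of the methyl member, N7-C9 is further along than C9-C2, and that N7-C9 is further along than C9-C2 at the transition state of the hydroxy member. Setting the two saddle points side by side, the two members are about the same in the C9-C2 distance, the N7-C9 distance, the share of its change in bond order that C9-C2 has made and the share of its change in bond order that N7-C9 has made, all at the transition state. On their position, the transition state is central in both members.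

That leaves the product side, where the varied group sits on the imine carbon C1. There the calculation finds that the reaction energy in electronic energy at B3LYP-D3/TZVP in the gas phase (between the molecules of the two sides, each as the data set optimised it on its own) for the methyl member, 39.1 kcal/mol, is higher than that for the hydroxy member, 23.4 kcal/mol.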